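Notes on one step, as drawn: `CSc1ccc([N:4]=[N+:8]=[N-:9])cc1.C=[C:5]=[CH2:6]>>C=[C:5]1[N:4](c2ccc(SC)cc2)[N:8]=[N:9][CH2:6]1`.

On first sight the forecaster thought of the azide as the dipole and of allene as the partner that would react through one of its two cumulated double bonds. As drawn, from left to right, this step is a 1,3-dipolar cycloaddition of an azide to an alkene. Partner A is `CSc1ccc([N:4]=[N+:8]=[N-:9])cc1`, which bears N4, N8 and N9, and partner B is `C=[C:5]=[CH2:6]`, which bears C5 and C6.

Reading the drawing: N4 is the azide nitrogen that carries the benzene ring, the methylthio group stands para to it on that ring, N8 is the middle nitrogen and N9 the free end. C5 is the central carbon of partner B and C6 one of its two terminal carbons. Two bonds form, N4-C5 and N9-C6. N4-N8 drops to a single bond, and C5-C6 drops to a single bond as well. The drawn product has a five-membered ring of N4, N8, N9, C6 and C5, and the second double bond of partner B stays outside that ring as a methylene on C5.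

The forecaster reasoned that the methylthio group would donate into the ring and through it raise the occupied orbital of the dipole. It argued that partner B would bring no strong polarisation of its own, so that this occupied orbital would talk mainly to the empty orbital of partner B. That empty orbital was thought to be largest on the central carbon, which should favour bond formation at C5. The forecaster expected N4-C5 to be the shorter forming bond at the transition state, and it expected N9-C6 to stay somewhat longer. Some difference between the two was expected, but it should not be extreme. The forecaster guessed a central transition state. On the height of the climb, the forecaster expected a slow step because the azide would have to bend and the pi bond of partner B would have to be partly broken while the new ring would still be unformed. It reasoned that this pi bond should be somewhat more reactive than that of an isolated alkene, and it judged that the methylene would give little help. It thought that counting from the complex would push the number up slightly.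

Now the calculation. Energies are given in electronic energy at M06-2X/def2-TZVP//B3LYP-D3(BJ)/def2-SVP in the gas phase and a barrier is counted from the complex of the two partners, unless something else is named. The path has a single stage, and its saddle point has a single imaginary frequency of 418i cm-1. The step as a whole comes out at a -36.3 kcal/mol reaction energy at M06-2X/def2-TZVP//B3LYP-D3(BJ)/def2-SVP in the gas phase, in electronic energy, between the minima at the two ends of the path. On the way there, partner A and partner B have to get over a barrier of 27.9 kcal/mol at M06-2X/def2-TZVP//B3LYP-D3(BJ)/def2-SVP in the gas phase, in electronic energy, above the complex of the two partners. The blind forecast of 24.5 kcal/mol for the barrier in electronic energy above the complex of the two partners at M06-2X/def2-TZVP//B3LYP-D3(BJ)/def2-SVP in the gas phase was 3.4 kcal/mol too low.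

Next the geometry of the saddle point, one forming bond at a time. The optimised structure has an N4-C5 distance of 2.19 Å at the transition state. The forecast of 2.15 Å for N4-C5 was 0.04 Å too short, which counts as a hit. The other forming bond stands at an N9-C6 distance of 2.16 Å. The forecast of 2.30 Å for N9-C6 was 0.14 Å too long, which counts as a hit. At the other end of the path, the closed ring has an N4-C5 distance of 1.40 Å at the product end of the path and an N9-C6 distance of 1.47 Å.

Then the electrons. The charges are IAO charges and the bond orders are of Wiberg's kind, in the IAO basis, at B3LYP-D3(BJ)/def2-SVP. The saddle point carries a bond order of 0.28 for N4-C5 at the transition state and a bond order of 0.35 for N9-C6. N4-C5 has made 26% of its change in bond order, and N9-C6 has made 35% of its change in bond order. On average the two forming bonds stand at 30% of their change in bond order. Inside the partners, the calculation has a bond order of 1.40 for N4-N8, a bond order of 1.59 for C5-C6 and a bond order of 2.10 for N8-N9. Between the two molecules, partner A has taken up 0.04 e of charge at the transition state, and partner B has given up 0.04 e of charge at the transition state.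

On the character of the saddle point: the blind forecast that the transition state would be central does not hold: the transition state is early.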